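The ring of atoms in which the bonds change is what I look for when I read this drawing: `FC(F)(F)[C:5]#[N+:8][O-:7].CCN(C)[C:6]#[N:1]>>CCN(C)[c:6]1[o:7][n:8][c:5](C(F)(F)F)[n:1]1`. The step drawn here, read from left to right, is a 1,3-dipolar cycloaddition of a nitrile oxide to a nitrile. At the saddle point the reacting atoms form a ring of five atoms: C5, N8 and O7 from the nitrile oxide, C6 and N1 from the nitrile.

Take the partners one at a time. The nitrile oxide `[O-:7][N+:8]#[C:5]C(F)(F)F` is a chain of three reacting atoms. C5 is tied to N8 by a triple bond, and N8 is tied to O7 by a single bond. N8 carries a formal positive charge and O7 a formal negative charge. C5 bears the trifluoromethyl group, so the three fluorines sit on the carbon next to it. N8 and O7 bear no group at all.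

The nitrile `CCN(C)[C:6]#[N:1]` has a triple bond between C6 and N1. N1 is the end of the molecule and bears nothing. C6 bears an amino nitrogen, and that nitrogen carries an ethyl group and a methyl group. This partner has no formal charges.

The product `CCN(C)[c:6]1[n:1][c:5](C(F)(F)F)[n:8][o:7]1` is a five-membered ring, and going round it one meets O7, N8, C5, N1 and C6, and then O7 again. It has no formal charges. The trifluoromethyl group is still on C5 and the ethyl(methyl)amino group is still on C6.

Now the bonds, read from the two sides of the arrow. C5 and O7 are the two ends of the chain, and C6 and N1 are the two ends of the triple bond, so a ring closes when the ends meet. Two bonds form: C5-N1 is a new bond between the carbon of the nitrile oxide and the nitrogen of the nitrile, and O7-C6 is a new bond between the oxygen of the nitrile oxide and the carbon of the nitrile. C5-N8 drops to a double bond. N1-C6 drops to a double bond. N8-O7 is drawn as a single bond on both sides of the arrow. No atom leaves: every atom of the two partners ends up in the product.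

At B3LYP-D3(BJ)/def2-SVP in the gas phase: electronic energies, counted from the complex of the two partners; a bond's progress is the share made of its change in Wiberg bond order between the path's two ends. 15.0 kcal/mol is the barrier, -60.9 kcal/mol the reaction energy. The saddle point in numbers: C5-N1 1.94 Å (bond order 0.35) and O7-C6 2.71 Å (bond order 0.11). 19%: so far, on the mean, the two forming bonds have come at the saddle point; over 59 steps of the class, computed alike, the median is 21%, and the middle eight tenths run from 19% to 23%: this step lies at the lower edge of that span, within a point of its end. These steps split at their median reaction energy, -52.5 kcal/mol: the more downhill half has its saddle points at a median of 20%, the other half at 22%: in this class the bonds have come less far at the saddle points of the more downhill steps; this step is of the more downhill half. Beside two other classes computed alike, from the most downhill on, each with its median reaction energy and the median of how far the bonds have come at its saddle points: this step's own class, 59 steps: -52.5 kcal/mol, 21%; 53 steps of the kind a 1,3-dipolar cycloaddition of a diazo compound to an imine: -14.6 kcal/mol, 37%; 81 steps of the kind a four-centre beta-elimination of a 2-substituted ethylsilane: -6.6 kcal/mol, 54%. Within 2 points of the median of this step's class: there lie eight of ten or more of its steps, and so much a next step of the class has to allow for; less far the more downhill that next step is.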